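`C[S@@:2]([CH2:7][C:3](c1ccccc1Cl)=[CH2:8])=[O:5]`

Start with the sulfoxide as drawn. Its sulfur, S2, carries a methyl group, the oxygen O5 and the methylene carbon C7. C7 is joined to C3, the next atom along the chain. C3 bears a phenyl ring with a chlorine ortho to the point of attachment, and it is double-bonded to the terminal methylene carbon C8. O5 and C8 thus stand at the two ends of the chain O5, S2, C7, C3, C8. The left side draws S2 with a defined configuration; the right side has none to draw.

The reaction as drawn is `C[S@@:2]([CH2:7][C:3](c1ccccc1Cl)=[CH2:8])=[O:5]>>C[S:2][O:5][CH2:8][C:3](c1ccccc1Cl)=[CH2:7]`.

On the right, the methyl group stays on S2, and O5 links S2 to C8. Comparing the two sides, C8-O5 forms and C7-S2 breaks. S2-O5 drops to a single bond, C8-C3 drops to a single bond, and C3-C7 rises to a double bond. The chlorinated ring stays on C3 on both sides, and C7 is the terminal methylene carbon on the right.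

The step drawn here, read from left to right, is a [2,3]-sigmatropic rearrangement of an allylic sulfoxide or selenoxide (the Mislow-Evans type).

At the transition state, the reacting atoms S2, O5, C8, C3 and C7 form a ring of five atoms. For the discussion of the path, unless something else is named, an energy here is an electronic energy at B3LYP-D3(BJ)/def2-SVP in the gas phase, and a barrier is counted from the minimum at the reactant end of the path. Throughout, the bond orders are of Wiberg's kind, in the IAO basis.

The drawing leaves the path itself open. Where does the transition state lie?

The transition state comes at 53% of the stretch of the path in which the bonds change. The bonds to look at there are C8-O5, the one that forms, and C7-S2, the one that breaks. 53% into the stretch of the path in which the bonds change, the electronic energy at B3LYP-D3(BJ)/def2-SVP in the gas phase stands at 13.1 kcal/mol above the minimum at the reactant end of the path; C8-O5 is 2.04 Å long (bond order 0.38), C7-S2 is 2.48 Å long (0.36).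

How far have the forming and breaking bonds come at that point? The two forming and breaking bonds have made 47% of their change in bond order at the transition state, on average: by that measure (under 40% early, over 60% late) it is central; where it lies on the way, in per cent of the stretch, is another measure.

How high is the transition state? The step carries a barrier in electronic energy above the minimum at the reactant end of the path at B3LYP-D3(BJ)/def2-SVP in the gas phase that comes to 13.1 kcal/mol. Beside it stands a barrier in electronic energy above the minimum at the reactant end of the path at ωB97M-V/def2-TZVP//B3LYP-D3(BJ)/def2-SVP in the gas phase that comes to 25.7 kcal/mol. The path has a single stage.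

The two bonds to read again are C8-O5 and C7-S2, at a point beyond the transition state. 98% into the stretch of the path in which the bonds change, the electronic energy at B3LYP-D3(BJ)/def2-SVP in the gas phase stands at 0.7 kcal/mol below the minimum at the reactant end of the path; C8-O5 is 1.47 Å long (bond order 0.89), C7-S2 is 2.85 Å long (0.06). At 98% of that stretch the path is not yet at its end: the energy there lies 7.5 kcal/mol above the minimum at the product end of the path. The step has a -8.2 kcal/mol reaction energy in electronic energy between the minima at the two ends of the path at B3LYP-D3(BJ)/def2-SVP in the gas phase. A basis as small as def2-SVP describes oxidised sulfur poorly. This step's reaction energy is better taken from ωB97M-V/def2-TZVP, which on the same geometries gives +2.9 kcal/mol. In electronic energy the step is therefore uphill, not downhill.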